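`N#Cc1ccc([N:6]=[N+:8]=[N-:5])cc1.CN(C)[CH:1]=[CH2:7]`

The azide nitrogen N6 bears an aryl ring with a para cyano group, N5 is the terminal nitrogen of the azide, C1 of the alkene bears a dimethylamino group, and C7 is a bare methylene end: `N#Cc1ccc([N:6]=[N+:8]=[N-:5])cc1.CN(C)[CH:1]=[CH2:7]>>CN(C)[C@H:1]1[N:6](c2ccc(C#N)cc2)[N:8]=[N:5][CH2:7]1`. Two bonds form, N6-C1 and N5-C7. C1-C7 drops to a single bond, and N6-N8 drops to a single bond. The product is a five-membered ring. The step drawn here, read from left to right, is a 1,3-dipolar cycloaddition of an azide to an alkene.

The forecaster reasoned that the dimethylamino group pushes electron density onto C7 and that the cyano group drains density from the azide. It reasoned that the highest filled orbital of the alkene pairs with the lowest empty orbital of the azide. Such a pairing should reduce the barrier against that of a plain alkene and a plain azide. The forecaster argued that a price remains because two fragments must be organized and the azide must bend. The forecaster reasoned that two sigma bonds replace two pi bonds. The reaction energy should therefore be negative, even with a cost for the conjugation lost at the dimethylamino group.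

How high is the saddle point? Unless something else is named, barriers are counted from the separated molecules and given in electronic energy, in the gas phase, at ωB97M-V/def2-TZVP//B3LYP-D3(BJ)/def2-SVP. The calculation gives a barrier that comes to 11.5 kcal/mol above the separated molecules, in electronic energy at ωB97M-V/def2-TZVP//B3LYP-D3(BJ)/def2-SVP in the gas phase. The blind forecast of 14.0 kcal/mol for the barrier in electronic energy above the separated molecules at ωB97M-V/def2-TZVP//B3LYP-D3(BJ)/def2-SVP in the gas phase was 2.5 kcal/mol too high.

The same saddle point carries other numbers under other kinds of energy. The next entry is a barrier that comes to 12.7 kcal/mol above the separated molecules, in electronic energy with zero-point energy at ωB97M-V/def2-TZVP//B3LYP-D3(BJ)/def2-SVP in the gas phase, and then comes a barrier that comes to 12.3 kcal/mol above the separated molecules, in enthalpy at ωB97M-V/def2-TZVP//B3LYP-D3(BJ)/def2-SVP in the gas phase. The thermal picture continues with a barrier that comes to 24.9 kcal/mol above the separated molecules, in free energy (harmonic, 1 atm) at ωB97M-V/def2-TZVP//B3LYP-D3(BJ)/def2-SVP in the gas phase. In the treatment of low modes after Grimme, the entropy of each vibration lies between that of a harmonic oscillator and that of a free rotor, the softer the vibration the closer to the rotor, while zero-point energy and enthalpy stay harmonic. That treatment brings a barrier that comes to 26.1 kcal/mol above the separated molecules, in free energy (low modes after Grimme, 1 atm) at ωB97M-V/def2-TZVP//B3LYP-D3(BJ)/def2-SVP in the gas phase. The change of standard state leaves a barrier that comes to 23.0 kcal/mol above the separated molecules, in free energy (harmonic, 1 M) at ωB97M-V/def2-TZVP//B3LYP-D3(BJ)/def2-SVP in the gas phase and a barrier that comes to 24.2 kcal/mol above the separated molecules, in free energy (low modes after Grimme, 1 M) at ωB97M-V/def2-TZVP//B3LYP-D3(BJ)/def2-SVP in the gas phase.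

The level of theory is a separate choice. Keeping the structures of the saddle point and of the minima on both sides as B3LYP-D3(BJ)/def2-SVP gave them, the barrier in electronic energy above the separated molecules in the gas phase is 4.4 kcal/mol at B3LYP-D3(BJ)/def2-SVP, 8.7 kcal/mol at ωB97X-D/def2-SVP, 11.8 kcal/mol at ωB97X-D/def2-TZVP and 11.5 kcal/mol at ωB97M-V/def2-TZVP. With B3LYP-D3(BJ)/def2-SVP as the reference, ωB97X-D/def2-SVP//B3LYP-D3(BJ)/def2-SVP gives a barrier, counted from the separated molecules, that is 4.3 kcal/mol higher, in electronic energy in the gas phase. Likewise, with B3LYP-D3(BJ)/def2-SVP as the reference, ωB97X-D/def2-TZVP//B3LYP-D3(BJ)/def2-SVP gives a barrier, counted from the separated molecules, that is 7.4 kcal/mol higher, in electronic energy in the gas phase.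

The step leads to the ring. The path has a -23.1 kcal/mol reaction energy between the minima at the two ends of the path, in electronic energy at ωB97M-V/def2-TZVP//B3LYP-D3(BJ)/def2-SVP in the gas phase. A second level gives a -17.8 kcal/mol reaction energy between the minima at the two ends of the path, in electronic energy at B3LYP-D3(BJ)/def2-SVP in the gas phase. The two sides show a -29.9 kcal/mol reaction energy between the separate, relaxed molecules of the two sides, in electronic energy at ωB97M-V/def2-TZVP//B3LYP-D3(BJ)/def2-SVP in the gas phase. The blind forecast of -36.0 kcal/mol for the reaction energy in electronic energy between the separate, relaxed molecules of the two sides at ωB97M-V/def2-TZVP//B3LYP-D3(BJ)/def2-SVP in the gas phase was 6.1 kcal/mol too low.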